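On seeing `COC1(O)CC1C` beside `N=C=O`, the forecaster pictured a single cyclic group transfer. It reasoned that the ring bond of the cyclopropane would play the part of a pi bond, that the hydroxyl hydrogen would be the one handed over, and that the isocyanate would receive both carbon and hydrogen. The labelled reaction is `CO[C:5]1([OH:6])C[CH:3]1C.O=[C:8]=[NH:2]>>CO[C:5](C[CH:3](C)[C:8](=O)[NH2:2])=[O:6]`. Read off the drawn structures, four bonds change as drawn: C3-C8 forms, N2-H6 forms, C3-C5 breaks and O6-H6 breaks. In the product C5 carries a double bond to O6, within a methyl ester, and C8 belongs to a primary amide, with C8-N2 having dropped from a double to a single bond. The six reacting atoms, C3, C5, O6, H6, N2 and C8, form a ring at the transition state.

On the height of the barrier the forecaster argued from two sides. It reasoned that the three-membered ring and the polar isocyanate should make the hydrogen transfer and the ring opening easier. It also expected the cleavage of a carbon-carbon bond to keep the barrier above that of a simple proton transfer. On the look of the transition state the forecaster thought that a product much lower in energy would pull the saddle point toward the reactant side. It expected the carbon-carbon cleavage to demand geometric progress all the same, so it guessed a central transition state. The hydrogen should then sit about equally between O6 and N2, with the forming bond to nitrogen expected to be the longer of the two.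

The geometry comes before the energies. At the saddle point the calculation gives lengths of 2.29 Å for C3-C8 and 1.56 Å for N2-H6 and 1.93 Å for C3-C5 and 1.04 Å for O6-H6 at the transition state. For what follows, by bond order is meant the Wiberg bond order in the IAO basis, by charge the IAO charge, at B3LYP-D3(BJ)/def2-SVP on the data set's geometries. On the ring bond and the hydroxyl bond: C3-C5 has made 52% of its change in bond order at the transition state, and O6-H6 has made 27% of its change in bond order. On the two forming bonds: C3-C8 has made 32% of its change in bond order, and N2-H6 has made 26% of its change in bond order. The calculation states two comparisons of progress: C3-C5 is further along than O6-H6 at the transition state, and at the transition state, N2-H6 is less advanced than C3-C5. Over the four bonds, on average the four forming and breaking bonds stand at 34% of their change in bond order at the transition state, and the calculation gives a synchronicity of 0.83 at the transition state. The carbon-oxygen bond of the nascent ester shows a C5-O6 bond order of 1.18 at the transition state, and the isocyanate shows a C8-N2 bond order of 1.68.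

For the energies a convention is needed: energies are given in electronic energy at B3LYP-D3/TZVP in the gas phase, unless something else is named, and a barrier is counted from the separate reactants, each as the data set optimised it on its own. The RGD1 data set gives the energies, at B3LYP-D3/TZVP; ours, on the set's geometries, are the bond orders and charges, at B3LYP-D3(BJ)/def2-SVP; the set assigned the saddle point to this reaction with a trained classifier, and it reports no path followed from it at a DFT level. The calculation gives a barrier of 31.8 kcal/mol in electronic energy at B3LYP-D3/TZVP in the gas phase (above the separate reactants, each as the data set optimised it on its own). Between the two sides it gives a -56.2 kcal/mol reaction energy in electronic energy at B3LYP-D3/TZVP in the gas phase (between the molecules of the two sides, each as the data set optimised it on its own). For the way back it gives a reverse barrier of 88.1 kcal/mol in electronic energy at B3LYP-D3/TZVP in the gas phase (above the product as the data set optimised it on its own).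

The verdicts can be taken item by item. On the barrier: the blind forecast of 29.0 kcal/mol for the barrier in electronic energy at B3LYP-D3/TZVP in the gas phase (above the separate reactants, each as the data set optimised it on its own) came out 2.8 kcal/mol too low. On the position of the saddle point: the blind forecast that the transition state would be central does not hold: this is an early transition state. On the bond from nitrogen to hydrogen: the blind forecast of 1.28 Å for N2-H6 at the transition state came out 0.28 Å too short. On the bond from oxygen to hydrogen: the forecast of 1.18 Å for O6-H6 came out 0.14 Å too long, which counts as a hit.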